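On seeing the two structures, the forecaster thought at once of the four-membered oxygen ring and of the energy stored in it. The step as drawn runs `C[Si](C)(C)[C@H:1]1[CH:2]=[CH:6][O:3]1>>C[Si](C)(C)/[CH:1]=[CH:2]/[CH:6]=[O:3]`. As drawn, from left to right, this step is a four-electron ring opening of a 2H-oxete. The ring of the reactant consists of O3, C1, C2 and C6, and C1 carries the trimethylsilyl group. C2 and C6 share the double bond of the ring. O3-C1 breaks, C2-C1 rises to a double bond, C6-C2 drops to a single bond and O3-C6 rises to a double bond, and the drawn product is an open chain with the aldehyde group at C6.

The forecaster thought the trimethylsilyl group would matter for the barrier. It pictured C1 taking on p character as the bond to oxygen lengthened. It reasoned, mistakenly, that the neighbouring silicon-carbon bond could donate into that developing p orbital; the silicon sits on C1 itself, so its bond to C1 is roughly perpendicular to that orbital. On the forecaster's premise the barrier should lie somewhat below that of the parent ring without silicon, and the forecaster assumed that rings of this kind would open fairly easily. For O3-C1 the forecaster expected a considerable stretch before the new pi system could organise. The large release of energy on forming a conjugated aldehyde should keep the saddle point from being late, and the twisting and stretching required should keep it from being early. The forecaster concluded that the transition state would be central.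

The calculation can now take up these questions in turn, beginning with the bond that must break. The optimised structures have O3-C1 measuring 1.49 Å at the reactant end of the path and O3-C1 measuring 2.00 Å at the transition state. The forecast of 1.95 Å for O3-C1 came out 0.05 Å too short, which counts as a hit.

Turning to the bonds themselves, the bond orders are of Wiberg's kind, in the IAO basis and the charges are IAO charges, at B3LYP-D3(BJ)/def2-SVP. The breaking bond appears as O3-C1 with a bond order of 0.53 at the transition state, and O3-C1 has made 45% of its change in bond order. The other three bonds on the list stand as O3-C6 with a bond order of 1.38, C2-C1 with a bond order of 1.27 and C6-C2 with a bond order of 1.51. As to position, the blind forecast that the transition state would be central holds: the transition state is central.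

The oxygen atom of the breaking bond carries a charge of -0.37 e on O3 at the reactant end of the path and a charge of -0.43 e on O3 at the transition state. Its carbon partner carries a charge of -0.16 e on C1 at the reactant end of the path and a charge of -0.18 e on C1 at the transition state. The path has a single stage.

Energies remain. Energies are given in electronic energy at PBE0-D3(BJ)/def2-TZVP//B3LYP-D3(BJ)/def2-SVP in the gas phase, unless something else is named, and a barrier is counted from the reactant at its lowest located minimum. The balance of the whole step is a reaction energy of -27.0 kcal/mol in electronic energy between the separate, relaxed molecules of the two sides at PBE0-D3(BJ)/def2-TZVP//B3LYP-D3(BJ)/def2-SVP in the gas phase. The climb comes out as a barrier in electronic energy above the reactant at its lowest located minimum at PBE0-D3(BJ)/def2-TZVP//B3LYP-D3(BJ)/def2-SVP in the gas phase that comes to 27.7 kcal/mol. The blind forecast of 24.0 kcal/mol for the barrier in electronic energy above the reactant at its lowest located minimum at PBE0-D3(BJ)/def2-TZVP//B3LYP-D3(BJ)/def2-SVP in the gas phase came out 3.7 kcal/mol too low.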